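`N#CC[N:7]=[N+:2]=[N-:6].C/[CH:5]=[CH:3]/C=O>>C[C@H:5]1[N:6]=[N:2][N:7](CC#N)[C@@H:3]1C=O`

An azide with a cyanomethyl group on one end meets an enal whose carbon-carbon double bond bears a methyl group and an aldehyde group, and a ring of five atoms closes. The bonds N7-C3 and N6-C5 form. Which nitrogen of the azide group, the substituted one, the central one or the terminal one, changes its charge most on the way to the transition state?

In the labelled drawings, partner A is `N#CC[N:7]=[N+:2]=[N-:6]`, which bears N2, N6 and N7, and partner B is `C/[CH:5]=[CH:3]/C=O`, which bears C3 and C5. For the azide group and the alkene carbons at the start, the reactant end of the path is one complex in which the two partners lie side by side.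

The IAO charges on the labelled atoms, at B3LYP-D3(BJ)/def2-SVP, in e, each at the reactant end of the path, at the transition state and at the product end: N7 -0.29, -0.19, -0.12; N2 0.33, 0.18, -0.02; N6 -0.18, -0.14, -0.16; C3 -0.21, -0.16, -0.09; C5 -0.05, -0.09, -0.01.

N2 is the central nitrogen of the azide group, drawn with the formal positive charge and bonded to a nitrogen on each side. The calculation finds that among the labelled atoms N2 has become more negative by 0.15 e on the way to the transition state, more than any other. Of the whole shift in charge on the labelled atoms about half lies before the transition state.

Bond by bond, the Wiberg order (IAO basis, at B3LYP-D3(BJ)/def2-SVP) at the reactant end of the path, the transition state, the product end: N7-C3 0.00, 0.32, 0.97; N6-C5 0.00, 0.42, 0.98; N7-N2 1.53, 1.40, 1.11; C3-C5 1.81, 1.43, 0.95; N2-N6 2.31, 2.08, 1.85.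

A synchronicity of 1 would mean that the bonds that form or break (N7-C3 and N6-C5) have all gone through the same share of their change in bond order at the transition state; it is 0.87, and the bonds that only change their order are not counted in it.

In the drawing the azide group is a chain of three nitrogens, and in the product these three are part of the ring. In the calculation, to reach its shape at the transition state partner A needs 24.2 kcal/mol of electronic energy and partner B 8.5 kcal/mol at B3LYP-D3(BJ)/def2-SVP in the gas phase: the larger part of the distortion is partner A's. Against that cost on the azide group and the alkene stands an electronic interaction energy of -20.6 kcal/mol between the two distorted partners at the transition state at B3LYP-D3(BJ)/def2-SVP in the gas phase.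

The Wiberg orders of an atom's own changing bonds, summed at the reactant end of the path, then at the transition state, then at the product end: N2 (N7-N2 and N2-N6): 3.84, 3.48, 2.96, with a value at the transition state that is neither its lowest nor its highest by as much as 0.10.

For closing the ring through N7-C3 and N6-C5 the calculation gives a barrier in electronic energy above the separated molecules at ωB97M-V/def2-TZVP//B3LYP-D3(BJ)/def2-SVP in the gas phase that comes to 18.5 kcal/mol.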